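Here is the step as drawn, and your first job is to read off the groups on the reacting atoms: `c1cc(-c2c[c:10]([O:3][CH2:2][CH:4]=[CH2:5])[cH:9][cH:7][cH:6]2)ccn1>>C1=C(c2ccncc2)[CH:6]=[CH:7][C@@H:9]([CH2:5][CH:4]=[CH2:2])[C:10]1=[O:3]`. On the left, C10 belongs to a benzene ring and carries O3, and O3 carries the allyl chain of C2, C4 and C5, with its double bond between C4 and C5. Next to C10 stands C9, a ring carbon with one hydrogen. And the pyridine ring? It sits on the ring carbon bonded to C6, three bonds from C9. On the right, C9 carries C5 and its chain, and C10 is a carbonyl carbon.

The step drawn here, read from left to right, is a Claisen-type [3,3]-sigmatropic rearrangement of an allyl vinyl or allyl aryl ether, sulfide or amine.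

So what must change? C9-C5 forms and O3-C2 breaks. C10-O3 rises to a double bond, C2-C4 rises to a double bond, and C4-C5 drops to a single bond.

Where do the structures come from? The saddle point and the minima on both sides were optimised at B3LYP-D3(BJ)/def2-SVP in the gas phase. At the saddle point, the six atoms of the ring in which the bonds form and break lie in a chair. Every other level you meet today is a single point on those structures. Two questions are open: how high is the barrier, and how far does its number differ from level to level?

Unless something else is named, barriers are counted from the reactant at its lowest located minimum and given in electronic energy, in the gas phase, at B3LYP-D3(BJ)/def2-SVP. The calculation gives a barrier of 34.7 kcal/mol in electronic energy above the reactant at its lowest located minimum at B3LYP-D3(BJ)/def2-SVP in the gas phase. Beside it stands a reaction energy that comes to 11.0 kcal/mol in electronic energy between the reactant and the product, each at its lowest located minimum at B3LYP-D3(BJ)/def2-SVP in the gas phase.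

Now take B3LYP/def2-SVP. What do you find? You find a barrier of 38.0 kcal/mol in electronic energy above the reactant at its lowest located minimum at B3LYP/def2-SVP//B3LYP-D3(BJ)/def2-SVP in the gas phase. For the whole step there is a reaction energy that comes to 11.4 kcal/mol in electronic energy between the reactant and the product, each at its lowest located minimum at B3LYP/def2-SVP//B3LYP-D3(BJ)/def2-SVP in the gas phase. Against the geometry's own level, from B3LYP-D3(BJ)/def2-SVP to B3LYP/def2-SVP//B3LYP-D3(BJ)/def2-SVP the barrier, counted from the reactant at its lowest located minimum, rises by 3.3 kcal/mol; both barriers are in electronic energy in the gas phase.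

What about another functional on the same basis set? Here you have a barrier of 37.9 kcal/mol in electronic energy above the reactant at its lowest located minimum at PBE0-D3(BJ)/def2-SVP//B3LYP-D3(BJ)/def2-SVP in the gas phase. Its partner is a reaction energy that comes to 10.8 kcal/mol in electronic energy between the reactant and the product, each at its lowest located minimum at PBE0-D3(BJ)/def2-SVP//B3LYP-D3(BJ)/def2-SVP in the gas phase. Put as a shift, from B3LYP-D3(BJ)/def2-SVP to PBE0-D3(BJ)/def2-SVP//B3LYP-D3(BJ)/def2-SVP the barrier, counted from the reactant at its lowest located minimum, rises by 3.2 kcal/mol; both barriers are in electronic energy in the gas phase.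

Two levels remain, and they share a functional. The first of them yields a barrier of 40.3 kcal/mol in electronic energy above the reactant at its lowest located minimum at M06-2X/6-311+G(d,p)//B3LYP-D3(BJ)/def2-SVP in the gas phase. With it comes a reaction energy that comes to 11.3 kcal/mol in electronic energy between the reactant and the product, each at its lowest located minimum at M06-2X/6-311+G(d,p)//B3LYP-D3(BJ)/def2-SVP in the gas phase. As a shift, from B3LYP-D3(BJ)/def2-SVP to M06-2X/6-311+G(d,p)//B3LYP-D3(BJ)/def2-SVP the barrier, counted from the reactant at its lowest located minimum, rises by 5.6 kcal/mol; both barriers are in electronic energy in the gas phase.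

And with the other basis set? The answer is a barrier of 41.8 kcal/mol in electronic energy above the reactant at its lowest located minimum at M06-2X/def2-TZVP//B3LYP-D3(BJ)/def2-SVP in the gas phase. For the whole step you read a reaction energy that comes to 13.1 kcal/mol in electronic energy between the reactant and the product, each at its lowest located minimum at M06-2X/def2-TZVP//B3LYP-D3(BJ)/def2-SVP in the gas phase. The last shift: from B3LYP-D3(BJ)/def2-SVP to M06-2X/def2-TZVP//B3LYP-D3(BJ)/def2-SVP the barrier, counted from the reactant at its lowest located minimum, rises by 7.1 kcal/mol; both barriers are in electronic energy in the gas phase.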